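Consider first what the drawn structures place on the reacting atoms. In the ketene partner, `FC(F)(F)[C:8]([CH:5]=[C:2]=[O:6])=[O:9]`, C8 carries the trifluoromethyl group and the acyl oxygen O9. C5 bears a hydrogen and links C8 to C2, and C2 is the ketene carbon, double-bonded to O6. The alkyne, `Fc1ccc([C:4]#[CH:3])cc1`, has two distinct ends: C4 bears the fluorophenyl ring, with the fluorine para to the alkyne, and C3 bears a hydrogen. The new bonds join O9 and C2 of one molecule to the two alkyne carbons of the other, and two pairings can be drawn.

On the substituted carbon at acyl oxygen path, O9-C4 and C2-C3 are the new bonds. The ring of `[O:6]=[c:2]1[cH:3][c:4](-c2ccc(F)cc2)[o:9][c:8](C(F)(F)F)[cH:5]1` then reads O9, C4, C3, C2, C5, C8, with the aryl ring on the carbon attached to the ring oxygen. On the substituted carbon at ketene carbon path, O9-C3 and C2-C4 are the new bonds. The ring of `[O:6]=[c:2]1[cH:5][c:8](C(F)(F)F)[o:9][cH:3][c:4]1-c1ccc(F)cc1` then reads O9, C3, C4, C2, C5, C8, with the aryl ring on the carbon attached to the carbonyl carbon C2. Each product is a six-membered ring with one ring oxygen and an exocyclic carbonyl group. Both paths share the remaining changes as drawn: C8-C5 rises to a double bond, while O9-C8 and C5-C2 each drop to a single bond. The alkyne bond between C3 and C4 drops to a double bond.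

The forecaster expected the choice of orientation to be made at C2. The forecaster reasoned that the trifluoromethyl group would drain density from the conjugated unit and would leave C2 as its most electron-deficient site. The forecaster reasoned that C3 should therefore attack C2 and that positive character would then develop on C4, where the aryl ring could delocalize it. The forecaster argued that C4 would then close onto O9. The opposite orientation would leave that character on the hydrogen-bearing carbon with no stabilization. The forecaster expected that the substituted carbon at acyl oxygen path would have the lower barrier, and that the separation between the two barriers would be clear but not enormous.

The level is ωB97M-V/def2-TZVP//B3LYP-D3(BJ)/def2-SVP in the gas phase and the energies are given in electronic energy, unless something else is named; a barrier is counted from the separated molecules. For the order of the two barriers, the blind forecast that the substituted carbon at acyl oxygen path would have the lower barrier holds: the barrier in electronic energy above the separated molecules at ωB97M-V/def2-TZVP//B3LYP-D3(BJ)/def2-SVP in the gas phase on the substituted carbon at acyl oxygen path, 14.1 kcal/mol, is lower than that on the substituted carbon at ketene carbon path, 23.7 kcal/mol. The blind forecast of 4.0 kcal/mol for the gap by which the substituted carbon at acyl oxygen path would lie below the other, both barriers taken in electronic energy above the separated molecules at ωB97M-V/def2-TZVP//B3LYP-D3(BJ)/def2-SVP in the gas phase, came out 5.6 kcal/mol too small. In the calculation, the barrier in electronic energy above the separated molecules at ωB97M-V/def2-TZVP//B3LYP-D3(BJ)/def2-SVP in the gas phase of the substituted carbon at ketene carbon path lies 9.6 kcal/mol above that of the substituted carbon at acyl oxygen path, and the substituted carbon at acyl oxygen path is favoured over the substituted carbon at ketene carbon path, of the paths computed. A second pair of barriers belongs to the same optimised structures: the barrier in electronic energy above the separated molecules at B3LYP-D3(BJ)/def2-SVP in the gas phase on the substituted carbon at ketene carbon path, 16.0 kcal/mol, is higher than that on the substituted carbon at acyl oxygen path, 6.2 kcal/mol. The two products lie beyond these saddle points, and the reaction energy in electronic energy between the separate, relaxed molecules of the two sides at ωB97M-V/def2-TZVP//B3LYP-D3(BJ)/def2-SVP in the gas phase on the substituted carbon at acyl oxygen path, -57.6 kcal/mol, is lower than that on the substituted carbon at ketene carbon path, -54.8 kcal/mol.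

What do the saddle points themselves look like? Bond orders are Wiberg bond orders in the IAO basis and charges are IAO charges, at B3LYP-D3(BJ)/def2-SVP. Of the two optimised structures, one has 2.89 Å for O9-C4 and 1.91 Å for C2-C3 at the transition state of the substituted carbon at acyl oxygen path, and at the transition state of the substituted carbon at acyl oxygen path, C2-C3 is further along than O9-C4. The other has 2.10 Å for O9-C3 and 2.13 Å for C2-C4 at the transition state of the substituted carbon at ketene carbon path. As for position along the path, the transition state is early in both paths.

Charges at the saddle points set the two paths side by side. At the ketene carbon, the charge on C2 at the transition state of the substituted carbon at acyl oxygen path, 0.41 e, is more negative than that at the transition state of the substituted carbon at ketene carbon path, 0.45 e. The alkyne carbons of one saddle point carry a charge of 0.12 e on C4 at the transition state of the substituted carbon at acyl oxygen path and a charge of -0.19 e on C3. Those of the other carry a charge of -0.04 e on C3 at the transition state of the substituted carbon at ketene carbon path and a charge of -0.09 e on C4. At the acyl oxygen, the charge on O9 at the transition state of the substituted carbon at ketene carbon path, -0.40 e, is more positive than that at the transition state of the substituted carbon at acyl oxygen path, -0.46 e. Does the barrier go along with the charge on O9 here?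

In this pair the lower barrier in electronic energy above the separated molecules at ωB97M-V/def2-TZVP//B3LYP-D3(BJ)/def2-SVP in the gas phase goes with the more negative charge on O9 at the transition state.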